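What changes in this step, and what margin do I keep on its barrier for a further step of the class?

Look at what sits around the reacting atoms in the drawing: `C1CCC(/[C:3]([CH3:9])=[CH:4]/[CH:6]=[O:1])C1>>C1CCC([C:3](=[CH2:9])/[CH:4]=[CH:6]\[OH:1])C1`.

The step drawn here, read from left to right, is a [1,5] sigmatropic shift of hydrogen from a methyl group, cis to the carbonyl group, to the oxygen of an enone or enal, giving a dienol.

The reactant is an enal. C3 carries the methyl carbon C9, a cyclopentyl group and a double bond to C4. C4 bears one hydrogen and a single bond to C6. C6 bears one hydrogen and a double bond to O1, the carbonyl oxygen. H9 is one of the three hydrogens on C9.

The H9-C9 bond breaks and the H9-O1 bond forms. Along the chain between them, C9-C3 rises to a double bond, C3-C4 drops to a single bond, C4-C6 rises to a double bond and C6-O1 drops to a single bond. The product, a dienol, has a methylene end at C9 and a hydroxyl group at O1, which now bears the former H9.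

The two barriers are taken from the reactant at its lowest located minimum; one level serves throughout, B3LYP-D3(BJ)/def2-SVP in the gas phase, for geometries and harmonic frequencies too; in this class one molecule passes through the saddle point. The zero-point energy is the vibrational energy left at absolute zero; the saddle point's share less the starting point's is added to the electronic barrier. This step's barrier goes from 27.9 kcal/mol in electronic energy to 25.3 kcal/mol with zero-point energy: by -2.6 kcal/mol. Four in five corrections among 225 counted steps of this class fall between -2.8 kcal/mol and -2.5 kcal/mol; the median is -2.6 kcal/mol; the step told here lies inside that range. The class's lesson for a further step: electronic barrier less 2.6 kcal/mol for the barrier with zero-point energy; a margin of 0.2 kcal/mol covered at least four in five counted steps. On this step the rule predicts 25.3 kcal/mol, the calculation finds 25.3 kcal/mol, 0.0 kcal/mol away, inside the margin.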